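How can one saddle point have several different barriers?

Two bonds have to change in `COC[S-:3].C[S:9][S:4]c1cccc(C#N)c1>>COC[S:3][S:4]c1cccc(C#N)c1.C[S-:9]`: S3-S4 forms and S4-S9 breaks. As drawn, from left to right, this step is a thiol-disulfide exchange, in which a thiolate attacks one sulfur of a disulfide and the other sulfur leaves as a thiolate. This calculation treats one thiolate anion and one disulfide in a continuum model of the solvent, with no explicit solvent molecule and with no thiol or added base.

Read the two ends of the drawing. On the left, S3 carries the negative charge and is bonded to a methylene carbon that bears a methoxy group, while S4 is bonded to the benzene ring with the cyano group and S9 to a methyl group. On the right, S3 and S4 are joined and the negative charge stands on S9.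

Between those ends lies one saddle point, a single structure, and your question is about which number belongs to it. How high does it stand above the separated molecules? And does that height stay where it is when the kind of energy changes?

We need a convention before any number: energies are given in electronic energy at ωB97M-V/def2-TZVP//B3LYP-D3(BJ)/ma-def2-SVP (with p functions on hydrogen) in a conductor-like polarizable continuum model of water and a barrier is counted from the separated molecules, unless something else is named; the geometries were optimised in that medium too. On that convention the step has a barrier that comes to 6.3 kcal/mol above the separated molecules, in electronic energy at ωB97M-V/def2-TZVP//B3LYP-D3(BJ)/ma-def2-SVP (with p functions on hydrogen) in a conductor-like polarizable continuum model of water.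

Now walk through the kinds of energy, one at a time. With zero-point energy the step has a barrier that comes to 6.4 kcal/mol above the separated molecules, in electronic energy with zero-point energy at ωB97M-V/def2-TZVP//B3LYP-D3(BJ)/ma-def2-SVP (with p functions on hydrogen) in a conductor-like polarizable continuum model of water. Going from electronic energy to electronic energy with zero-point energy at B3LYP-D3(BJ)/ma-def2-SVP (with p functions on hydrogen) in a conductor-like polarizable continuum model of water moves the barrier, counted from the separated molecules, by 0.1 kcal/mol: the two values count as about the same.

The enthalpy of activation is the difference in enthalpy between the saddle point and the separated reactants, the heat taken up at constant pressure in reaching that point. For this step the calculation arrives at a barrier that comes to 6.7 kcal/mol above the separated molecules, in enthalpy at ωB97M-V/def2-TZVP//B3LYP-D3(BJ)/ma-def2-SVP (with p functions on hydrogen) in a conductor-like polarizable continuum model of water. Going from electronic energy to enthalpy at B3LYP-D3(BJ)/ma-def2-SVP (with p functions on hydrogen) in a conductor-like polarizable continuum model of water moves the barrier, counted from the separated molecules, by 0.4 kcal/mol: the two values count as about the same.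

Then comes free energy, where several variants have to be kept apart. The harmonic treatment gives a barrier that comes to 17.6 kcal/mol above the separated molecules, in free energy (harmonic, 1 atm) at ωB97M-V/def2-TZVP//B3LYP-D3(BJ)/ma-def2-SVP (with p functions on hydrogen) in a conductor-like polarizable continuum model of water. Going from electronic energy to free energy (harmonic, 1 atm) at B3LYP-D3(BJ)/ma-def2-SVP (with p functions on hydrogen) in a conductor-like polarizable continuum model of water raises the barrier, counted from the separated molecules, by 11.3 kcal/mol.

Handling the low modes after Grimme gives a barrier that comes to 19.2 kcal/mol above the separated molecules, in free energy (low modes after Grimme, 1 atm) at ωB97M-V/def2-TZVP//B3LYP-D3(BJ)/ma-def2-SVP (with p functions on hydrogen) in a conductor-like polarizable continuum model of water. Going from electronic energy to free energy (low modes after Grimme, 1 atm) at B3LYP-D3(BJ)/ma-def2-SVP (with p functions on hydrogen) in a conductor-like polarizable continuum model of water raises the barrier, counted from the separated molecules, by 12.9 kcal/mol.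

The standard state is the last setting to change. The harmonic treatment at the other standard state gives a barrier that comes to 15.8 kcal/mol above the separated molecules, in free energy (harmonic, 1 M) at ωB97M-V/def2-TZVP//B3LYP-D3(BJ)/ma-def2-SVP (with p functions on hydrogen) in a conductor-like polarizable continuum model of water. The low-mode treatment there gives a barrier that comes to 17.3 kcal/mol above the separated molecules, in free energy (low modes after Grimme, 1 M) at ωB97M-V/def2-TZVP//B3LYP-D3(BJ)/ma-def2-SVP (with p functions on hydrogen) in a conductor-like polarizable continuum model of water.

Where does the step lead once it is past the saddle point? The path ends with a reaction energy of 3.5 kcal/mol between the minima at the two ends of the path, in electronic energy at ωB97M-V/def2-TZVP//B3LYP-D3(BJ)/ma-def2-SVP (with p functions on hydrogen) in a conductor-like polarizable continuum model of water. The same path also carries a reaction energy of 0.6 kcal/mol between the minima at the two ends of the path, in electronic energy at B3LYP-D3(BJ)/ma-def2-SVP (with p functions on hydrogen) in a conductor-like polarizable continuum model of water.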